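How far does the barrier for `C[C@H:1]1[CH:2]=[C:3](c2ccccn2)[O:9]1>>C/[CH:1]=[CH:2]/[C:3](c1ccccn1)=[O:9]` differ from one level of theory to the next?

Let us begin with the bonds. One bond has to break, O9-C1, and no bond forms between atoms that were apart. O9-C3 rises to a double bond, C2-C1 rises to a double bond, and C3-C2 drops to a single bond. As drawn on the left, C1, C2, C3 and O9 make a ring of four atoms, with the methyl group on C1 and the pyridine ring on C3. As drawn on the right, those four atoms form an open chain that ends at the oxygen O9. As drawn, from left to right, this step is a four-electron ring opening of a 2H-oxete.

Now to the energy of getting there. The saddle point and the minima on both sides were optimised at B3LYP-D3(BJ)/def2-SVP, and that is the geometry's own level. Each other level is a single point on those geometries: the atoms stay where they are, and the energy alone is worked out anew. Your question therefore splits in two. What does going to each other level do to the barrier? And how high does the barrier stand at each level? One convention comes first: energies are given in electronic energy at B3LYP-D3(BJ)/def2-SVP in the gas phase, unless something else is named, and a barrier is counted from the reactant at its lowest located minimum.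

Begin with the level that keeps the basis set of the geometry's own level. Going from B3LYP-D3(BJ)/def2-SVP to B3LYP/def2-SVP//B3LYP-D3(BJ)/def2-SVP, in electronic energy in the gas phase, moves the barrier, counted from the reactant at its lowest located minimum, by 0.4 kcal/mol, which counts as about the same. The two remaining levels share a basis set of their own, and I take them one at a time. For the first of them, going from B3LYP-D3(BJ)/def2-SVP to ωB97M-V/def2-TZVP//B3LYP-D3(BJ)/def2-SVP, in electronic energy in the gas phase, raises the barrier, counted from the reactant at its lowest located minimum, by 2.7 kcal/mol. For the second, going from B3LYP-D3(BJ)/def2-SVP to ωB97X-D/def2-TZVP//B3LYP-D3(BJ)/def2-SVP, in electronic energy in the gas phase, raises the barrier, counted from the reactant at its lowest located minimum, by 3.1 kcal/mol.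

Those are differences, and you will want the heights themselves, in the same order, starting from where the geometry was found. The step carries a 22.8 kcal/mol barrier in electronic energy above the reactant at its lowest located minimum at B3LYP-D3(BJ)/def2-SVP in the gas phase. Next comes a 23.2 kcal/mol barrier in electronic energy above the reactant at its lowest located minimum at B3LYP/def2-SVP//B3LYP-D3(BJ)/def2-SVP in the gas phase. The third entry is a 25.5 kcal/mol barrier in electronic energy above the reactant at its lowest located minimum at ωB97M-V/def2-TZVP//B3LYP-D3(BJ)/def2-SVP in the gas phase. The round closes with a 25.9 kcal/mol barrier in electronic energy above the reactant at its lowest located minimum at ωB97X-D/def2-TZVP//B3LYP-D3(BJ)/def2-SVP in the gas phase.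

What separates the two sides of the reaction, going through the same levels once more? The calculation has a reaction energy in electronic energy between the separate, relaxed molecules of the two sides at B3LYP-D3(BJ)/def2-SVP in the gas phase that comes to -28.8 kcal/mol. Next stands a reaction energy in electronic energy between the separate, relaxed molecules of the two sides at B3LYP/def2-SVP//B3LYP-D3(BJ)/def2-SVP in the gas phase that comes to -28.2 kcal/mol. The third entry is a reaction energy in electronic energy between the separate, relaxed molecules of the two sides at ωB97M-V/def2-TZVP//B3LYP-D3(BJ)/def2-SVP in the gas phase that comes to -24.6 kcal/mol. The round closes with a reaction energy in electronic energy between the separate, relaxed molecules of the two sides at ωB97X-D/def2-TZVP//B3LYP-D3(BJ)/def2-SVP in the gas phase that comes to -25.1 kcal/mol.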